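Looking at `C[CH:5]1[CH2:8][C:9]1(C(N)=O)[C:1](=O)O>>C[CH:5]([C:1](=O)O)[C:9](C(N)=O)=[CH2:8]`, which bonds have to be made and broken, and what barrier does the calculation give for this step?

C5-C1 has to form, C5-C8 and C1-C9 have to break, and C9-C8 rises to a double bond. By its class are meant the steps of two public data sets, computed anew, that share its pattern of bonds formed, broken and changed in order between the same elements.

Now read the reactant on the left of the arrow. It is a cyclopropane, and C5, C8 and C9 are its three ring atoms. C5 carries a methyl group and one hydrogen. C8 is the ring's methylene carbon, with two hydrogens and no other group. C9 carries no hydrogen: its two bonds outside the ring go to a primary amide group and to C1, the carbon of a carboxylic acid group.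

The acid group stays whole, with both oxygens in place on C1, and it changes its point of attachment from C9 to C5, the neighbouring ring carbon. C5-C8 is one of the three ring bonds, so the ring opens when it breaks. C5 and C9 stay bonded to each other. No hydrogen changes its carbon in this step, the methyl group stays on C5, and the amide group stays on C9. At the saddle point the reacting atoms form a ring of four atoms.

What is new in the product is an open chain: C5 now bears the acid group along with its methyl group and hydrogen, and C9, with its amide group, carries the new double bond to C8, now a methylene end.

Geometries from B3LYP-D3(BJ)/def2-SVP; on them electronic energies in the gas phase, barriers from the minimum at the reactant end of the path. This step's barrier is 84.1 kcal/mol at B3LYP/def2-SVP and 83.2 kcal/mol at B3LYP-D3(BJ)/def2-SVP: it moves by -0.9 kcal/mol. Over 413 steps of the class, computed alike, that change has a median of -0.5 kcal/mol; its middle eight tenths run from -1.3 kcal/mol to +0.1 kcal/mol: this step lies inside that span. Between B3LYP/def2-SVP and B3LYP-D3(BJ)/def2-SVP the class's median move is small, -0.5 kcal/mol: on a next step of this class computed alike it is the allowance that counts: 0.8 kcal/mol around the barrier at B3LYP/def2-SVP with the median added, as in eight of ten or more of these steps. This step's own sum, 83.6 kcal/mol, misses its barrier at B3LYP-D3(BJ)/def2-SVP by 0.4 kcal/mol: within the allowance; with nothing added the two barriers lie 0.9 kcal/mol apart; this step is one of the 413 steps counted.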